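`N#C[C:5]#[N+:1][O-:8].O=[N+]([O-])/[CH:4]=[CH:7]/C1CC1`

Five atoms make up the ring in which the bonds change: C5, N1 and O8 come from one molecule, C4 and C7 from the other.

The first molecule is `N#C[C:5]#[N+:1][O-:8]`, a short straight chain. C5 is triple-bonded to N1, and N1 is bonded to O8. N1 carries a formal plus charge and O8 a formal minus charge. The only group on this chain is a cyano group, whose carbon is bonded directly to C5.

The second molecule is `O=[N+]([O-])/[CH:4]=[CH:7]/C1CC1`, an alkene drawn (E), with a double bond between C4 and C7. C4 carries one hydrogen and a nitro group, attached through its nitrogen. C7 carries one hydrogen and a cyclopropyl group, attached through one of its ring carbons.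

The two ends of the chain add across the alkene. The carbon end reaches the nitro-bearing carbon, where the new bond C5-C4 forms, and the oxygen end reaches the cyclopropyl-bearing carbon, where the new bond O8-C7 forms. In the same step C5-N1 drops to a double bond and C4-C7 drops to a single bond.

Nothing leaves, and every atom of both molecules ends up in the product, `N#C[C:5]1=[N:1][O:8][C@H:7](C2CC2)[C@H:4]1[N+](=O)[O-]`. Going round its ring, C5 is joined to N1, N1 to O8, O8 to C7, C7 to C4, and C4 back to C5. The cyano group stays on C5, now a ring carbon. The nitro group stays on C4, right next to C5, and the cyclopropyl group stays on C7, right next to O8. C4 and C7 each keep their hydrogen, and both are drawn as stereocentres. The formal charges on N1 and O8 are gone in the product, while the nitro group keeps its own.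

For this reaction's class there is a card, counted over 37 reactions that we computed ourselves; as drawn, each is a 1,3-dipolar cycloaddition of a nitrile oxide to an alkene, and each has a path that joins its two ends; all of them pair a nitrile oxide with an (E)-1,2-disubstituted alkene, come from parent structures in which the group on the nitrile oxide's carbon and the (E) group on the beta carbon of the nitroalkene are varied, and have 13 to 16 non-hydrogen atoms in all. The level is ωB97M-V/def2-TZVP//B3LYP-D3(BJ)/def2-SVP in the gas phase, the energies are electronic, and a barrier counts from the separated molecules. The card's median barrier is 11.5 kcal/mol, and eight of ten of its barriers lie between 8.7 kcal/mol and 14.1 kcal/mol. With each member left out in turn, the median of the others misses its barrier by 1.8 kcal/mol on the mean and comes within two kcal/mol for 65% of them. Made without this reaction, the estimate is 11.5 kcal/mol. Its calculated barrier is 14.1 kcal/mol. This barrier lies at the upper edge of the span in which eight of ten of the card's barriers lie. At 2.6 kcal/mol too low, the estimate's miss is larger than the card's mean error of 1.8 kcal/mol. At the saddle point, C5-C4: between 2.10 Å and 2.23 Å in eight of ten of the card's reactions, 2.19 Å by the card's estimate, 2.19 Å in the calculation; O8-C7: between 2.22 Å and 2.42 Å in eight of ten of the card's reactions, 2.31 Å by the card's estimate, 2.34 Å in the calculation. Judged by how far the bond changes have come, the transition state is early.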